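Picture the forecaster looking at the molecule for the first time. The forecaster thought at once of a ring coming apart into two pieces. You can follow that from the drawing yourself. The reactant is `C[C:4]1=[CH:8][NH:6][C:5]1=O`, a ring of four atoms: C4, C8, N6 and C5. C4 carries a methyl group, C5 carries the carbonyl oxygen, and N6 and C8 each carry a hydrogen. The products are `C[C:4]#[CH:8]` and `O=[C:5]=[NH:6]`. What has to happen to get there? C5-C4 breaks and N6-C8 breaks. The C4-C8 link stays and is drawn triple in one product. The N6-C5 link stays and is drawn double in the other.

How did the reasoning go on from there? The forecaster pictured the step as the reverse of an addition between the two fragments. It reasoned that such an addition would join the two carbon atoms at the outset and would close the bond from nitrogen to carbon afterwards. Run backwards, the forecaster argued, N6-C8 should be stretched a good deal at the saddle point, while C5-C4 should be only moderately lengthened. Both lengths were guessed on that footing. On the cost, the forecaster reasoned that the pi system would have to be rebuilt thoroughly, so the barrier was expected to be high. And where along the way would the saddle point lie? The forecaster judged that it should look like neither end, since one bond would be almost gone and the other only partly broken. Central was therefore its guess.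

Now turn to the calculation, and begin with geometry. You need a starting value for each bond. In the optimised ring you find C5-C4 measuring 1.52 Å at the reactant end of the path and N6-C8 measuring 1.45 Å. Then go to the saddle point, where the reacting atoms form a ring of four atoms and the vibrational analysis has a single imaginary frequency of 617i cm-1. Take the carbon-carbon bond there: the structure has C5-C4 measuring 1.79 Å at the transition state. The forecast of 1.78 Å for C5-C4 came out 0.01 Å too short, which counts as a hit. What about the bond from nitrogen? The same structure has N6-C8 measuring 2.22 Å. For this second distance, the forecast of 2.10 Å for N6-C8 came out 0.12 Å too short, which counts as a hit.

Lengths tell you where the atoms stand; bond orders tell you what is left of the bonding. A word on terms: by bond order is meant the Wiberg bond order in the IAO basis, by charge the IAO charge, at B3LYP-D3(BJ)/def2-SVP. With that settled, the two breaking bonds show a bond order of 0.51 for C5-C4 at the transition state and a bond order of 0.24 for N6-C8. The two links that stay show a bond order of 1.56 for N6-C5 and a bond order of 2.24 for C4-C8. How far has each breaking bond come? C5-C4 stands at 47% of its change in bond order, and N6-C8 stands at 77% of its change in bond order. Which of them moves in the imaginary mode? C5-C4 makes up 70% of the stretching of the two breaking bonds in the imaginary mode. Put the two bonds on one scale, and the two breaking bonds have made 62% of their change in bond order on average at the transition state. As to the place of the saddle point, the blind forecast that the transition state would be central does not hold: the saddle point is late.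

Do the charges shift on the way up? Look at nitrogen: it carries a charge of -0.42 e on N6 at the reactant end of the path and a charge of -0.57 e on N6 at the transition state. Its neighbour in the carbonyl group carries a charge of 0.46 e on C5 at the reactant end of the path and a charge of 0.47 e on C5 at the transition state.

That leaves the energies, and you need the convention for them: energies are given in electronic energy at M06-2X/def2-TZVP//B3LYP-D3(BJ)/def2-SVP in the gas phase, unless something else is named, and a barrier is counted from the minimum at the reactant end of the path. From end to end, the step has a reaction energy in electronic energy between the minima at the two ends of the path at M06-2X/def2-TZVP//B3LYP-D3(BJ)/def2-SVP in the gas phase that comes to 2.1 kcal/mol. How high is the climb to the saddle point? The ring has to pass a barrier in electronic energy above the minimum at the reactant end of the path at M06-2X/def2-TZVP//B3LYP-D3(BJ)/def2-SVP in the gas phase that comes to 54.1 kcal/mol. On that height, the blind forecast of 48.0 kcal/mol for the barrier in electronic energy above the minimum at the reactant end of the path at M06-2X/def2-TZVP//B3LYP-D3(BJ)/def2-SVP in the gas phase came out 6.1 kcal/mol too low.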